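`O=[S@@:7](c1ccccc1Cl)[O:4][CH2:2][CH:6]=[CH2:5]`

In the allyl sulfinate, the sulfur atom S7 carries a doubly bonded oxygen, a phenyl ring with a chlorine on the carbon next to the one bound to sulfur, and the singly bonded oxygen O4. O4 bears the allyl group through its methylene carbon C2; C2 is joined to the methine carbon C6, and C6 is double-bonded to the terminal methylene carbon C5. The reaction as drawn is `O=[S@@:7](c1ccccc1Cl)[O:4][CH2:2][CH:6]=[CH2:5]>>O=[S@:7](c1ccccc1Cl)([CH2:5][CH:6]=[CH2:2])=[O:4]`. The step drawn here, read from left to right, is a [2,3] rearrangement of an allyl sulfinate to an allyl sulfone. The new bond C5-S7 forms and C2-O4 breaks. At the saddle point the reacting atoms S7, O4, C2, C6 and C5 form a ring of five atoms. C5-C6 drops to a single bond while C6-C2 rises to a double bond, which places the allyl group on sulfur through its other end, with C2 as the new terminal methylene. O4-S7 rises to a double bond, and S7 in the sulfone bears two doubly bonded oxygens, the aryl ring and C5. Counted from the reactant at its lowest located minimum: electronic energies, gas phase, geometries from B3LYP-D3(BJ)/def2-SVP throughout. At M06-2X/def2-TZVP this step's barrier is 36.2 kcal/mol, at ωB97M-V/def2-TZVP 35.2 kcal/mol: a move by -1.0 kcal/mol. Of its class 38 steps are computed alike: for them that move has a median of -1.4 kcal/mol, and eight of ten lie between -1.8 kcal/mol and -1.1 kcal/mol: this step lies over the upper end of that span. What carries over to a next step computed alike is the barrier at M06-2X/def2-TZVP plus the class's median, with an allowance of 0.4 kcal/mol, as an estimate of the barrier at ωB97M-V/def2-TZVP: it held in eight of ten or more of these steps. If nothing is added, this step's barrier at M06-2X/def2-TZVP is 1.0 kcal/mol off the one at ωB97M-V/def2-TZVP; the sum with the median, 34.8 kcal/mol, is 0.4 kcal/mol off, within the allowance; that allowance is the span's longer side from the median: a step can lie beyond the end nearer the median and within the allowance. The 38 steps counted do not include this step.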